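`N/[N:2]=[C:6](/N)C[CH:4]=[C:7]=O`

At the saddle point the reacting atoms N2, C6, C4 and C7 form a ring of four, and every bond that changes in this step lies on that ring. The reactant `N/[N:2]=[C:6](/N)C[CH:4]=[C:7]=O` is an open chain. At one end N2 is doubly bonded to C6, which also carries an amino group; N2 itself carries a second amino group. At the other end C4 is doubly bonded to C7, and C7 is doubly bonded to oxygen. A single methylene carbon joins C6 to C4. In the product `N[N:2]1[C:7](=O)[C@@H:4]2C[C@:6]12N` two new bonds appear: C6-C4 forms, and N2-C7 forms. The methylene carbon already links C6 and C4, so the bond between them closes a three-membered carbon ring, while N2, C7, C4 and C6 make up a four-membered ring that shares this bond. As drawn, C6-N2 drops to a single bond, and C4-C7 drops to a single bond; the carbonyl oxygen on C7 stays in place.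

The structures tell which bonds change and nothing about the cost. How high does the saddle point lie above the open chain? Does the bicyclic product lie above or below it? And how much do these figures move when the same structures are evaluated at another level? A convention is needed before any energy can be quoted: barriers are counted from the minimum at the reactant end of the path; unless something else is named they are given in electronic energy, in the gas phase, at B3LYP-D3(BJ)/def2-SVP.

The calculation gives for this ring closure a barrier in electronic energy above the minimum at the reactant end of the path at B3LYP-D3(BJ)/def2-SVP in the gas phase that comes to 35.9 kcal/mol. The accompanying energy balance is a reaction energy of 15.3 kcal/mol in electronic energy between the minima at the two ends of the path at B3LYP-D3(BJ)/def2-SVP in the gas phase.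

What does the same ring closure cost when the saddle point and the minima on both sides are kept as they were found and only the energies are evaluated anew? The calculation gives a barrier in electronic energy above the minimum at the reactant end of the path at B3LYP/def2-SVP//B3LYP-D3(BJ)/def2-SVP in the gas phase that comes to 35.9 kcal/mol, and in electronic energy in the gas phase, the change from B3LYP-D3(BJ)/def2-SVP to B3LYP/def2-SVP//B3LYP-D3(BJ)/def2-SVP moves the barrier, counted from the minimum at the reactant end of the path, by 0.0 kcal/mol, which counts as about the same. For the two ends of the path it gives a reaction energy of 14.3 kcal/mol in electronic energy between the minima at the two ends of the path at B3LYP/def2-SVP//B3LYP-D3(BJ)/def2-SVP in the gas phase.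

Two further evaluations remain. For one of them the calculation gives a barrier in electronic energy above the minimum at the reactant end of the path at M06-2X/def2-TZVP//B3LYP-D3(BJ)/def2-SVP in the gas phase that comes to 35.4 kcal/mol. Against the starting point, in electronic energy in the gas phase, the change from B3LYP-D3(BJ)/def2-SVP to M06-2X/def2-TZVP//B3LYP-D3(BJ)/def2-SVP moves the barrier, counted from the minimum at the reactant end of the path, by 0.4 kcal/mol, which counts as about the same. The balance between the open chain and the bicycle comes out as a reaction energy of 10.3 kcal/mol in electronic energy between the minima at the two ends of the path at M06-2X/def2-TZVP//B3LYP-D3(BJ)/def2-SVP in the gas phase.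

In the remaining evaluation the calculation gives a barrier in electronic energy above the minimum at the reactant end of the path at ωB97M-V/def2-TZVP//B3LYP-D3(BJ)/def2-SVP in the gas phase that comes to 34.5 kcal/mol, together with a reaction energy of 10.9 kcal/mol in electronic energy between the minima at the two ends of the path at ωB97M-V/def2-TZVP//B3LYP-D3(BJ)/def2-SVP in the gas phase. As for the displacement of the barrier, in electronic energy in the gas phase, the change from B3LYP-D3(BJ)/def2-SVP to ωB97M-V/def2-TZVP//B3LYP-D3(BJ)/def2-SVP lowers the barrier, counted from the minimum at the reactant end of the path, by 1.3 kcal/mol.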